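`CCC[C@H:5]1[CH2:11][C@H:1]2[CH:2]=[CH:6][C@@H:4]1[CH:9]=[CH:10]2`

The one substituent on the cage is a propyl chain on C5, which is bonded to the bridgehead C4, while C11 next to it is a bare methylene bonded to the other bridgehead, C1: `CCC[C@H:5]1[CH2:11][C@H:1]2[CH:2]=[CH:6][C@@H:4]1[CH:9]=[CH:10]2>>CCC[CH:5]=[CH2:11].[cH:1]1[cH:2][cH:6][cH:4][cH:9][cH:10]1`. As drawn, from left to right, this step is a retro-Diels-Alder loss of an alkene from a bicyclooctadiene to an arene.

On the left stands one molecule, `CCC[C@H:5]1[CH2:11][C@H:1]2[CH:2]=[CH:6][C@@H:4]1[CH:9]=[CH:10]2`: a bicyclic hydrocarbon whose bridgeheads C1 and C4 are spanned by two alkene bridges and by the saturated bridge C5-C11. C5 carries one hydrogen beside the chain, C11 carries two hydrogens, and each bridgehead carries one. On the right stand two molecules. One is pentene, `C=CCCC`, with its double bond at the chain end. The other is benzene, `c1ccccc1`, its ring made of the two bridgeheads and the four alkene carbons.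

Two bonds are gone on the product side, C1-C11 and C4-C5, each joining a bridgehead to one end of the saturated bridge. No pair of atoms unbonded on the left is bonded on the right. C5-C11 rises to a double bond. The left side draws C2-C6 and C9-C10 as double bonds and C1-C2, C1-C10, C6-C4 and C4-C9 as single bonds; the right side draws all six alike, as benzene bonds. C1, C4 and C5 are drawn as stereocentres on the left, and none of them is one on the right.

The two reaction energies told here are taken between the separate, relaxed molecules of the two sides, as the product side's energy less the reactant side's; the geometries, the harmonic frequencies and the energies all come from one level, B3LYP-D3(BJ)/def2-SVP in the gas phase; throughout this class one molecule becomes two. In electronic energy the reaction energy is -6.3 kcal/mol, with zero-point energy -10.0 kcal/mol: this step's correction comes to -3.7 kcal/mol. Splitting one molecule into two turns some vibrations into free motion; each vibration holds zero-point energy even at absolute zero, and the product side carries less of that energy. Over all 8,144 computed steps in which one molecule becomes two, whatever their class, none larger than 24 non-hydrogen atoms, the corrections centre on a median of -3.8 kcal/mol, with four in five between -5.0 kcal/mol and -2.4 kcal/mol; a step of an unknown class can go by this: take 3.8 kcal/mol off its electronic reaction energy, give or take 1.4 kcal/mol. The 149 steps counted for this class have their median correction at -4.4 kcal/mol, and four in five of the corrections lie between -4.9 kcal/mol and -3.6 kcal/mol; the step told here stands inside that range. On a further step of the class the estimate of the reaction energy with zero-point energy is its electronic reaction energy less 4.4 kcal/mol, give or take 0.8 kcal/mol (how far that range reaches from its median); the two margins come from how far the corrections scatter; the error of the level itself is in neither. Here the rule by the count of molecules yields -10.1 kcal/mol and the calculation -10.0 kcal/mol: a gap of 0.1 kcal/mol, inside that rule's margin of 1.4 kcal/mol. The class's rule yields -6.3 kcal/mol less 4.4 kcal/mol, that is -10.7 kcal/mol, and leaves 0.7 kcal/mol to the computed -10.0 kcal/mol: inside the class's margin of 0.8 kcal/mol; on this step the rule by the count of molecules is the closer of the two.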